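Notes to self on the step `O[CH:7]=[O:4].C=[C:3]=[CH:1][CH2:2]C>>C=[C:3]([CH:7](O)[OH:4])/[CH:1]=[CH:2]\C`. Start with what sits where. The acid partner `[O:4]=[CH:7]O` has C7 as its only carbon, carrying one hydrogen, a hydroxyl group and the doubly bonded O4. The other partner `C=[C:3]=[CH:1][CH2:2]C` is an allene: C3 is the central carbon, tied on one side to a terminal methylene group and on the other to C1. C1 is bonded to C2, and C2 carries a methyl group and the hydrogen H2. In the product `C=[C:3](/[CH:1]=[CH:2]\C)[CH:7](O)[OH:4]` the carbon C7 bears two hydroxyl groups and is attached to C3, which keeps its methylene group.

Bookkeeping of bonds. C7-C3 forms and O4-H2 forms, while C2-H2 breaks. C3-C1 drops to a single bond, C1-C2 rises to a double bond, and C7-O4 drops to a single bond. The reacting atoms C7, C3, C1, C2, H2 and O4 make up a ring of six atoms at the transition state.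

Now the guesswork from the structures alone. The forecaster reasoned that the bond changes around such a cyclic arrangement would accompany one another, so it expected one continuous stage without a resting place on the way. The forecaster thought the carbonyl group of a carboxylic acid should be a weak partner, because the hydroxyl lone pair would blunt the electrophilic character of C7. With no catalyst at hand, the forecaster judged that the barrier should be that of an uncatalysed reaction of poorly activated partners. Within the hydrogen transfer, the forecaster pictured C2-H2 loosening while H2 would still be distant from O4, so C2-H2 was expected to change before O4-H2. The forecaster argued that a clear release of energy set against a large intrinsic barrier should put the transition state midway.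

Conventions before any number: unless something else is named, an energy here is an electronic energy at B3LYP-D3(BJ)/def2-SVP in the gas phase, and a barrier is counted from the complex of the two partners. Also, bond orders are Wiberg bond orders in the IAO basis.

Now walk the path. The place to look at is the top, where H2 sits between C2 and O4 and where C7 faces C3: at 47% of the stretch of the path in which the bonds change the electronic energy at B3LYP-D3(BJ)/def2-SVP in the gas phase is 42.7 kcal/mol above the complex of the two partners, with C7-C3 at 1.96 Å (bond order 0.48), O4-H2 at 1.34 Å (0.35), C2-H2 at 1.30 Å (0.49). For the location of the saddle point, the transition state lies at 47% of the stretch of the path in which the bonds change. On that matter of position, the blind forecast that the transition state would be central holds: judged by how far the bond changes have come, the transition state is central.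

How high is the climb? The path's own level yields a 42.7 kcal/mol barrier in electronic energy above the complex of the two partners at B3LYP-D3(BJ)/def2-SVP in the gas phase. A single-point refinement on the same geometry comes out as a 45.6 kcal/mol barrier in electronic energy above the complex of the two partners at ωB97M-V/def2-TZVP//B3LYP-D3(BJ)/def2-SVP in the gas phase. The blind forecast of 31.0 kcal/mol for the barrier in electronic energy above the complex of the two partners at B3LYP-D3(BJ)/def2-SVP in the gas phase lies 11.7 kcal/mol under the calculated value.

Next question: what about the sequence of the changes? For the carbon-carbon bond and the carbon-hydrogen bond, along the path C7-C3 and C2-H2 change together. As for the two bonds to H2, the blind forecast that C2-H2 would change before O4-H2 along the path has the numbers leaning in its favour: the bond orders at the transition state put C2-H2 ahead, though the lead is not wide enough on every measure for a firm call.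

Then go to the product end and check where H2 has ended up and what separates C7 from C3: at 99% of the stretch of the path in which the bonds change the electronic energy at B3LYP-D3(BJ)/def2-SVP in the gas phase is 8.8 kcal/mol above the complex of the two partners, with C7-C3 at 1.57 Å (bond order 0.92), O4-H2 at 0.97 Å (0.80), C2-H2 at 1.95 Å (0.05). Regarding the overall shape of the path, the blind forecast that the path would run in one stage holds: the path has a single stage.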